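Let us put the step on the board and read it slowly: `CO[c:8]1o[cH:6][cH:5][cH:2]1.C/[N:1]=[CH:9]/C1CC1>>CO[C@@:8]12O[C@@H:6]([CH:5]=[CH:2]1)[C@H:9](C1CC1)[N:1]2C`.

The forecaster thought that the five-membered ring would act as the four-atom part and that the carbon-nitrogen double bond would act as the two-atom part, with a new six-membered ring closing in one uneven motion. The step drawn here, read from left to right, is a hetero-Diels-Alder reaction of a diene with a heterodienophile. Partner A is `CO[c:8]1[cH:2][cH:5][cH:6]o1`, which bears C2, C5, C6 and C8, and partner B is `C/[N:1]=[CH:9]/C1CC1`, which bears N1 and C9.

We read the drawing before anything else. C8 bears the methoxy group, C9 bears the cyclopropyl group, and N1 bears a methyl group. C6-C9 forms and C8-N1 forms, while C5-C2 rises to a double bond and C9-N1 drops to a single bond.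

Back to the forecaster's line of thought. The forecaster reasoned that the methoxy group on C8 would push electron density into the ring and concentrate it at the far end, C6. It reasoned that C9 would be the electrophilic end of the double bond. The forecaster expected C6-C9 to be well along at the transition state, and it expected C8-N1 to trail far behind. The forecaster argued that the nitrogen would be the less electrophilic end and that its lone pair would repel C8. The forecaster expected C8-N1 to be the longer of the two at the transition state. The forecaster expected the disruption of the five-membered ring and the weak activation of a neutral carbon-nitrogen double bond to push the barrier up, and it expected the methoxy donor to pull the barrier down. The forecaster judged that one bond far along and the other scarcely begun would give an intermediate overall degree of bonding, so it concluded that the transition state would be central.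

Now we turn to the calculation and begin with the geometry. The optimised saddle point has a single imaginary frequency of 541i cm-1, and along the path the bonds change in one stage. The structure there shows a C6-C9 distance of 2.00 Å at the transition state. The forecast of 2.05 Å for C6-C9 proved 0.05 Å too long, which counts as a hit. For the bond from C8 to N1, the same structure shows a C8-N1 distance of 2.07 Å. The forecast of 2.65 Å for C8-N1 proved 0.58 Å too long. Once the ring is closed, we find a C6-C9 distance of 1.57 Å at the product end of the path and a C8-N1 distance of 1.49 Å. Watching the atoms cross the saddle point, we note that C6-C9 makes up 69% of the stretching of the two forming bonds in the imaginary mode, and C8-N1 makes up 31% of the stretching of the two forming bonds in the imaginary mode.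

How far have the bonds come? The charges are IAO charges and the bond orders are of Wiberg's kind, in the IAO basis, at B3LYP-D3(BJ)/def2-SVP. On the board we write a C6-C9 bond order of 0.50 at the transition state and a C8-N1 bond order of 0.36. Around the old ring the computed values are a C5-C2 bond order of 1.57, a C6-C5 bond order of 1.26 and a C2-C8 bond order of 1.20. Across the old double bond we have a C9-N1 bond order of 1.39. C6-C9 has made 53% of its change in bond order, and C8-N1 has made 40% of its change in bond order. On average the two forming bonds stand at 46% of their change in bond order. The blind forecast that the transition state would be central holds: this is a central transition state.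

We set each charge beside its starting value. At one new bond the calculation has C6 with a charge of -0.02 e at the reactant end of the path and C6 with a charge of 0.02 e at the transition state. Its partner atom shows C9 with a charge of 0.05 e at the reactant end of the path and C9 with a charge of 0.00 e at the transition state. At the other new bond we find C8 with a charge of 0.37 e at the reactant end of the path and C8 with a charge of 0.43 e at the transition state. Its partner atom shows N1 with a charge of -0.28 e at the reactant end of the path and N1 with a charge of -0.35 e at the transition state.

Now we need energies. The setting, unless another is named: electronic energy, ωB97M-V/def2-TZVP//B3LYP-D3(BJ)/def2-SVP, the gas phase, with a barrier measured from the separated molecules. On the board next come the frontier orbitals, with the HOMO of partner A at -5.5 eV at B3LYP-D3(BJ)/def2-SVP and the LUMO of partner A at 0.7 eV at B3LYP-D3(BJ)/def2-SVP. Beside them we write the HOMO of partner B at -6.7 eV at B3LYP-D3(BJ)/def2-SVP and the LUMO of partner B at 0.1 eV at B3LYP-D3(BJ)/def2-SVP. The gap from the HOMO of partner A to the LUMO of partner B at B3LYP-D3(BJ)/def2-SVP, 5.6 eV, is smaller than the gap from the HOMO of partner B to the LUMO of partner A at B3LYP-D3(BJ)/def2-SVP, 7.3 eV.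

Reshaping each molecule for the saddle point has its price, and the electronic distortion energy of partner B at B3LYP-D3(BJ)/def2-SVP in the gas phase, 18.5 kcal/mol, is smaller than that of partner A, 26.1 kcal/mol. Opposite that price we write an electronic interaction energy of -25.3 kcal/mol between the two distorted partners at the transition state at B3LYP-D3(BJ)/def2-SVP in the gas phase.

Where does the path end? The calculation arrives at a reaction energy of -9.0 kcal/mol at ωB97M-V/def2-TZVP//B3LYP-D3(BJ)/def2-SVP in the gas phase, in electronic energy, between the separate, relaxed molecules of the two sides.

And how high is the pass? The climb comes out at one level as a barrier of 19.4 kcal/mol at B3LYP-D3(BJ)/def2-SVP in the gas phase, in electronic energy, above the separated molecules. The figure we keep for the step is a barrier of 22.5 kcal/mol at ωB97M-V/def2-TZVP//B3LYP-D3(BJ)/def2-SVP in the gas phase, in electronic energy, above the separated molecules. The blind forecast of 27.0 kcal/mol for the barrier in electronic energy above the separated molecules at ωB97M-V/def2-TZVP//B3LYP-D3(BJ)/def2-SVP in the gas phase proved 4.5 kcal/mol too high.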